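Question: for the shift of a methyl group from ring nitrogen to ring carbon in `C[c:7]1[n:3][n:4][c:6](N)[n:5]1[CH3:1]`, how does the computed barrier differ among the levels applied to it?

Answer. One bond has to be made, C7-C1, and one bond has to be broken, C1-N5. With labels the step is `C[c:7]1[n:3][n:4][c:6](N)[n:5]1[CH3:1]>>C[C:7]1([CH3:1])[N:3]=[N:4][C:6](N)=[N:5]1`. In the reactant `C[c:7]1[n:3][n:4][c:6](N)[n:5]1[CH3:1]` the methyl carbon C1 is attached to the ring nitrogen N5, and N5 has the two ring carbons C7 and C6 as neighbours. C7 already carries a methyl group of its own, and C6 carries the amino group. In the product `C[C:7]1([CH3:1])[N:3]=[N:4][C:6](N)=[N:5]1` the carbon C1 is attached to C7, so C7 holds two methyl groups and has four single bonds. The five-membered ring itself stays closed on both sides of the arrow. The migrating carbon goes to the neighbouring ring atom and nothing leaves the molecule.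

The saddle point and the minima on both sides of it were optimised at B3LYP-D3(BJ)/def2-SVP, and every other level named below is a single point on those geometries. Three things are open. What does the dispersion term do to the barrier? What does the change to ωB97M-V/def2-TZVP do to it? How high is the barrier at each of the three levels?

Before any energy is named, the convention: the level is B3LYP-D3(BJ)/def2-SVP in the gas phase and the energies are given in electronic energy, unless something else is named; a barrier is counted from the minimum at the reactant end of the path.

The dispersion term is taken up at the start of the comparison: at B3LYP-D3(BJ)/def2-SVP, in electronic energy, the D3(BJ) dispersion term moves the barrier, counted from the minimum at the reactant end of the path, by 0.3 kcal/mol, which counts as about the same. Then the other single-point level: going from B3LYP-D3(BJ)/def2-SVP to ωB97M-V/def2-TZVP//B3LYP-D3(BJ)/def2-SVP, in electronic energy in the gas phase, lowers the barrier, counted from the minimum at the reactant end of the path, by 3.4 kcal/mol.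

Now the heights themselves, for the transfer of C1 from N5 to C7: on the geometries optimised at B3LYP-D3(BJ)/def2-SVP, the saddle point's and those of the minima on both sides, the barrier in electronic energy above the minimum at the reactant end of the path in the gas phase comes to 67.9 kcal/mol at B3LYP-D3(BJ)/def2-SVP, 68.2 kcal/mol at B3LYP/def2-SVP and 64.6 kcal/mol at ωB97M-V/def2-TZVP.

What remains is the energy of the product minimum against the reactant minimum. At the geometry's own level the calculation finds a reaction energy in electronic energy between the minima at the two ends of the path at B3LYP-D3(BJ)/def2-SVP in the gas phase that comes to 13.5 kcal/mol. With the dispersion term left out the same two minima give a reaction energy in electronic energy between the minima at the two ends of the path at B3LYP/def2-SVP//B3LYP-D3(BJ)/def2-SVP in the gas phase that comes to 14.0 kcal/mol. The third level yields a reaction energy in electronic energy between the minima at the two ends of the path at ωB97M-V/def2-TZVP//B3LYP-D3(BJ)/def2-SVP in the gas phase that comes to 10.1 kcal/mol.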